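How stretched is the breaking bond at the saddle point of `C[C@H:9]1[S:3][CH:2]=[C:1]1C(F)(F)F>>C/[CH:9]=[C:1](\C(F)(F)F)[CH:2]=[S:3]`?

The step drawn here, read from left to right, is a four-electron ring opening of a 2H-thiete.

The reactant is a four-membered ring holding one sulfur and three carbons. Reading round it from the sulfur: S3 is joined to C2, C2 is double-bonded to C1, C1 is joined to C9, and C9 is joined back to S3. C1 carries the trifluoromethyl group, C9 carries a methyl group and a hydrogen, and C2 carries a hydrogen. The same groups stay on the same carbons in the open chain. S3-C9 breaks. S3-C2 rises to a double bond, C1-C9 rises to a double bond, and C2-C1 drops to a single bond.

Questions for myself: how far has each of these bonds got at the saddle point, does charge shift between S3 and C9 on the way there, and how high is the climb?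

Note on terms: by bond order is meant the Wiberg bond order in the IAO basis, by charge the IAO charge, at B3LYP-D3(BJ)/def2-SVP. The saddle point has a single imaginary frequency of 378i cm-1. The reactant end of the path has an S3-C9 distance of 1.89 Å at the reactant end of the path, and the saddle point has an S3-C9 distance of 2.51 Å at the transition state. The calculation also has an S3-C9 bond order of 0.55 there. For the rest of the ring, the saddle point shows an S3-C2 bond order of 1.43, a C1-C9 bond order of 1.27 and a C2-C1 bond order of 1.50. S3-C9 has made 50% of its change in bond order. This is a central transition state. The path has a single stage.

Now the charge question. The two atoms of the breaking bond begin with a charge of 0.12 e on S3 at the reactant end of the path and a charge of -0.13 e on C9. At the saddle point they carry a charge of -0.05 e on S3 at the transition state and a charge of 0.01 e on C9.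

That leaves the height of the step. Convention for the energies: unless the sentence names something else, read every energy as free energy (low modes after Grimme, 1 M) at ωB97M-V/def2-TZVP on geometries from B3LYP-D3(BJ)/def2-SVP in the gas phase and every barrier as measured from the reactant at its lowest located minimum. The calculation gives a barrier of 25.9 kcal/mol in free energy (low modes after Grimme, 1 M) above the reactant at its lowest located minimum at ωB97M-V/def2-TZVP//B3LYP-D3(BJ)/def2-SVP in the gas phase. The step closes out with a reaction energy that comes to 0.2 kcal/mol in free energy (low modes after Grimme, 1 M) between the reactant and the product, each at its lowest located minimum at ωB97M-V/def2-TZVP//B3LYP-D3(BJ)/def2-SVP in the gas phase.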